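`O=c1o[cH:5][c:1](C(F)(F)F)[cH:2][cH:4]1.c1coc([C:3]#[CH:9])c1`

C4-C3 and C5-C9 are the two bonds you have to make in this reaction: `O=c1o[cH:5][c:1](C(F)(F)F)[cH:2][cH:4]1.c1coc([C:3]#[CH:9])c1>>O=C1O[C@H:5]2[C:1](C(F)(F)F)=[CH:2][C@@H:4]1[C:3](c1ccco1)=[CH:9]2`. As drawn, from left to right, this step is a Diels-Alder reaction of a 2-pyrone with an alkyne. What is the pyrone? `O=c1[cH:4][cH:2][c:1](C(F)(F)F)[cH:5]o1` is a six-membered ring of five carbons and one oxygen, with a carbonyl group on the carbon next to that ring oxygen. Walk round it from the carbonyl carbon: you meet C4, which bears a hydrogen; then C2, also bearing a hydrogen; then C1, which carries the trifluoromethyl group; then C5, which bears a hydrogen and is bonded to the ring oxygen. And the partner? `[CH:9]#[C:3]c1ccco1` is a terminal alkyne: C9 bears a hydrogen, and C3 bears a furan ring, joined through the ring carbon next to the furan oxygen. Which end goes where? As drawn, C3 bonds to C4, the ring atom next to the carbonyl carbon, and C9 bonds to C5, the ring atom next to the ring oxygen. Does anything break outright? Nothing does: the other four changes are changes of bond order. In the pyrone, C4-C2 drops to a single bond, C1-C5 drops to a single bond, and C2-C1 rises to a double bond. In the alkyne, the triple bond C3-C9 drops to a double bond. What is new in `O=C1O[C@@H:5]2[CH:9]=[C:3](c3ccco3)[C@H:4]1[CH:2]=[C:1]2C(F)(F)F`? A six-membered carbon ring closes through C4, C2, C1, C5, C9 and C3, and the ester linkage of the pyrone now bridges C4 and C5, each a saturated carbon bearing one hydrogen. Geometries from B3LYP-D3(BJ)/def2-SVP; on them electronic energies in the gas phase, barriers from the separated molecules. Between B3LYP-D3(BJ)/def2-SVP and ωB97M-V/def2-TZVP this step's barrier moves by +10.0 kcal/mol: from 13.7 kcal/mol to 23.7 kcal/mol. That move has a median of +4.7 kcal/mol in its class (77 steps computed alike) and runs from +4.0 kcal/mol to +8.1 kcal/mol in eight of ten: this step lies over the upper end of that span. A next step of this class computed alike: its barrier at B3LYP-D3(BJ)/def2-SVP plus the class's median, give or take 3.4 kcal/mol, is what to expect at ωB97M-V/def2-TZVP: it held in eight of ten or more of these steps. For this step the sum is 18.4 kcal/mol and the barrier at ωB97M-V/def2-TZVP 23.7 kcal/mol: 5.3 kcal/mol apart, outside the allowance; with nothing added the two barriers lie 10.0 kcal/mol apart; this step is one of the 77 steps counted.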